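What could the forecaster see, and what was hidden from it? It saw the drawn structures, the list of bonds that change, the level and the medium; every number of the calculation stayed out of its sight. The step is drawn with labels on the reacting atoms as `C[S:9]C.C[CH:1](C)[Cl:3]>>C[S+:9](C)[CH:1](C)C.[Cl-:3]`. Read off the drawing, S9-C1 forms and C1-Cl3 breaks.

As drawn, from left to right, this step is a bimolecular alkylation of a sulfide by an alkyl halide to a sulfonium salt.

Partner A is `C[S:9]C`, which bears S9, and partner B is `C[CH:1](C)[Cl:3]`, which bears C1 and Cl3. S9 carries two methyl groups and is drawn neutral. C1 carries two methyl groups, a hydrogen and Cl3. The right side holds a sulfonium cation, with S9 bonded to three carbons, and a chloride anion.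

What would a reader with only this drawing have to settle? The height of the barrier, the lengths of the two changing bonds at the saddle point, and where that saddle point lies on the path. The forecaster reasoned that charge would be created here, with a neutral pair turning into a cation and an anion. It argued that the polar medium would help that separation, yet it still expected the reaction to run uphill. From this it concluded that the transition state should resemble the products, and that its position on the path would be late. The forecaster pictured sulfur as a large atom that would keep a long bond to carbon even in the product. It therefore expected S9-C1 to be slightly longer than C1-Cl3 at the transition state. The two methyl groups on C1 were expected to raise the barrier and to push both partial bonds outward. The forecaster inferred its barrier from the neutral sulfur, the chloride leaving group, the secondary carbon and the medium.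

Now the calculation, one question at a time. How many stages does the path have, and what does the saddle point look like? The path has a single stage. In the optimised structure the three reacting atoms make an angle S9-C1-Cl3 of 151° at the transition state.

Take the breaking bond next, and ask how far it has stretched. The path opens with C1-Cl3 measuring 1.87 Å at the reactant end of the path, and the saddle point has C1-Cl3 measuring 2.53 Å at the transition state. The forecast of 2.40 Å for C1-Cl3 was 0.13 Å too short, which counts as a hit.

The forming bond needs a reference of its own. That reference is S9-C1 measuring 1.86 Å at the product end of the path, and the saddle point shows S9-C1 measuring 2.67 Å at the transition state. The forecast of 2.45 Å for S9-C1 was 0.22 Å too short.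

A second measure is needed. The bond orders are of Wiberg's kind, in the IAO basis and the charges are IAO charges, at B3LYP-D3(BJ)/ma-def2-SVP (with p functions on hydrogen). How far have the bonds come on that measure? The saddle point carries a bond order of 0.28 for S9-C1 at the transition state and a bond order of 0.34 for C1-Cl3. S9-C1 stands at 31% of its change in bond order, and C1-Cl3 stands at 63% of its change in bond order. On average the two forming and breaking bonds stand at 47% of their change in bond order. The blind forecast that the transition state would be late does not hold: the saddle point is central. Taken bond by bond, at the transition state, S9-C1 is less advanced than C1-Cl3, and the pair shows a synchronicity of 0.65 at the transition state.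

Where has the charge gone by the saddle point? For the leaving atom the calculation has Cl3 with a charge of -0.22 e at the reactant end of the path and Cl3 with a charge of -0.73 e at the transition state. For the attacking atom it has S9 with a charge of 0.04 e at the reactant end of the path and S9 with a charge of 0.21 e at the transition state. Does that amount to a transfer between the two molecules? Partner A has given up 0.23 e of charge at the transition state, and partner B has taken up 0.23 e of charge at the transition state.

That leaves the question of cost, and the energies need their convention stated. The level is M06-2X/def2-TZVP//B3LYP-D3(BJ)/ma-def2-SVP (with p functions on hydrogen) in a conductor-like polarizable continuum model of acetonitrile and the energies are given in free energy (low modes after Grimme, 1 M), unless something else is named; a barrier is counted from the separated molecules; the geometries were optimised in that medium too. What is the balance of the whole step? Between the two sides lies a reaction energy of 5.1 kcal/mol in free energy (low modes after Grimme, 1 M) between the separate, relaxed molecules of the two sides at M06-2X/def2-TZVP//B3LYP-D3(BJ)/ma-def2-SVP (with p functions on hydrogen) in a conductor-like polarizable continuum model of acetonitrile.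

Which pairing of frontier orbitals has the narrower gap? The gap from the HOMO of partner B to the LUMO of partner A at B3LYP-D3(BJ)/ma-def2-SVP (with p functions on hydrogen), 8.7 eV, is larger than the gap from the HOMO of partner A to the LUMO of partner B at B3LYP-D3(BJ)/ma-def2-SVP (with p functions on hydrogen), 6.3 eV. And which partner pays for reaching the shape of the saddle point? The electronic distortion energy of partner B at B3LYP-D3(BJ)/ma-def2-SVP (with p functions on hydrogen) in a conductor-like polarizable continuum model of acetonitrile, 22.7 kcal/mol, is larger than that of partner A, 0.1 kcal/mol. How does that cost stand against what the partners gain from each other? The 0.1 kcal/mol of electronic energy to distort partner A, the 22.7 kcal/mol of electronic energy to distort partner B and the electronic interaction energy of -9.1 kcal/mol between them add up to the barrier of 13.7 kcal/mol in electronic energy above the separated molecules at B3LYP-D3(BJ)/ma-def2-SVP (with p functions on hydrogen) in a conductor-like polarizable continuum model of acetonitrile.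

How high, then, is the climb of the whole step? For that climb the calculation gives a barrier in free energy (low modes after Grimme, 1 M) above the separated molecules at M06-2X/def2-TZVP//B3LYP-D3(BJ)/ma-def2-SVP (with p functions on hydrogen) in a conductor-like polarizable continuum model of acetonitrile that comes to 31.9 kcal/mol. The blind forecast of 30.0 kcal/mol for the barrier in free energy (low modes after Grimme, 1 M) above the separated molecules at M06-2X/def2-TZVP//B3LYP-D3(BJ)/ma-def2-SVP (with p functions on hydrogen) in a conductor-like polarizable continuum model of acetonitrile was 1.9 kcal/mol too low, which counts as a hit.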